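At first sight the forecaster pictured a linear dipole adding across a carbon-carbon double bond to close a ring. Written out with its labels, the step runs `CCC[C:7]#[N+:4][S-:3].C[C:5](C=O)=[CH2:2]>>CCC[C:7]1=[N:4][S:3][CH2:2][C@@:5]1(C)C=O`. The step drawn here, read from left to right, is a 1,3-dipolar cycloaddition of a nitrile sulfide to an alkene. Partner A is `CCC[C:7]#[N+:4][S-:3]`, which bears S3, N4 and C7, and partner B is `[CH2:2]=[C:5](C)C=O`, which bears C2 and C5.

At the reactive end of partner A, S3 is the terminus with the formal negative charge, N4 stands in the middle with the formal positive charge, and C7 carries a propyl chain. In partner B, C2 is the unsubstituted methylene end of the double bond, whereas C5 carries a methyl group and an aldehyde group. The drawing shows two new bonds. S3-C2 joins the sulfur terminus to the methylene end, and C7-C5 joins the nitrile carbon to the substituted end. C5-C2 drops to a single bond, and C7-N4 is drawn triple on the left and double on the right. The product is a five-membered ring of S3, N4, C7, C5 and C2, with both formal charges gone. C5 is now a quaternary centre, and its methyl and aldehyde groups stay outside the ring, as does the propyl chain on C7.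

Three questions arise from the drawing: how high is the barrier, how long are the two new contacts at the transition state, and where on the path does that state lie?

The forecaster reasoned that two bonds would form in one event and that only pi bonds would give way. It concluded that the step should be strongly exothermic and that its transition state should be early. The forecaster thought that the aldehyde group would make C2 the electrophilic end of the alkene, and that sulfur would be the natural partner for that carbon. It reasoned that the methyl and aldehyde groups on C5 would make the C7-C5 contact reluctant to shorten. The forecaster assumed that a large atom like sulfur would keep long bonds, and that even a developed S3-C2 contact would still look long. It expected both forming bonds to be long at the transition state, with the sulfur contact the longer of the two. On the barrier, the forecaster argued that the dipole would be very reactive and that its orbital gap to this alkene would be small. It thought that the cost would lie mainly in lost conjugation within the alkene and a small distortion of the dipole. From those points the forecaster inferred a figure for the barrier.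

The calculation begins with the form of the path: the path runs in one stage. What follows is electronic energy at ωB97M-V/def2-TZVP on geometries from B3LYP-D3(BJ)/def2-SVP in the gas phase wherever nothing else is named, with each barrier counted from the separated molecules. Orbital energies of the separate molecules open the account. Partner A has the HOMO of partner A at -5.7 eV at B3LYP-D3(BJ)/def2-SVP and the LUMO of partner A at -0.2 eV at B3LYP-D3(BJ)/def2-SVP. Partner B has the HOMO of partner B at -7.1 eV at B3LYP-D3(BJ)/def2-SVP and the LUMO of partner B at -1.8 eV at B3LYP-D3(BJ)/def2-SVP. The gap from the HOMO of partner A to the LUMO of partner B at B3LYP-D3(BJ)/def2-SVP, 3.9 eV, is smaller than the gap from the HOMO of partner B to the LUMO of partner A at B3LYP-D3(BJ)/def2-SVP, 6.9 eV.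

Next comes a reaction energy of -44.6 kcal/mol in electronic energy between the separate, relaxed molecules of the two sides at ωB97M-V/def2-TZVP//B3LYP-D3(BJ)/def2-SVP in the gas phase. For the way up, the calculation gives a 3.7 kcal/mol barrier in electronic energy above the separated molecules at ωB97M-V/def2-TZVP//B3LYP-D3(BJ)/def2-SVP in the gas phase. The blind forecast of 9.5 kcal/mol for the barrier in electronic energy above the separated molecules at ωB97M-V/def2-TZVP//B3LYP-D3(BJ)/def2-SVP in the gas phase was 5.8 kcal/mol too high.

Geometry follows, with the finished bonds as the yardstick. The finished ring has C7-C5 at 1.55 Å at the product end of the path and S3-C2 at 1.85 Å. The optimised saddle point has C7-C5 at 2.34 Å at the transition state; the forecast of 2.35 Å for C7-C5 was 0.01 Å too long, which counts as a hit. The same structure has S3-C2 at 2.45 Å; the forecast of 2.50 Å for S3-C2 was 0.05 Å too long, which counts as a hit.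

Where that structure lies on the path is a matter of electrons as well as distances. Charges are IAO charges and bond orders are Wiberg bond orders in the IAO basis, at B3LYP-D3(BJ)/def2-SVP. The two new contacts have a bond order of 0.24 for C7-C5 at the transition state and a bond order of 0.41 for S3-C2. The bonds inherited from the two molecules have a bond order of 2.20 for C7-N4 and a bond order of 1.46 for C5-C2. Between the molecules, partner A has given up 0.16 e of charge at the transition state, and partner B has taken up 0.16 e of charge at the transition state. Measured against the finished ring, C7-C5 stands at 25% of its change in bond order at the transition state, and S3-C2 stands at 40% of its change in bond order. On average the two forming bonds stand at 33% of their change in bond order. The blind forecast that the transition state would be early holds: the saddle point is early.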